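The bonds to make in `c1ccc([C:6]#[N+:7][S-:8])cc1.N#CC[CH:2]=[CH2:3]>>N#CC[C@H:2]1[S:8][N:7]=[C:6](c2ccccc2)[CH2:3]1` are C6-C3 and S8-C2, so two bonds form. Of the bonds already there, C3-C2 drops to a single bond, and C6-N7 is drawn triple on the left of the arrow and double on the right. The terminal methylene carbon C3 ends up on C6, which carries the phenyl group, and the sulfur S8 ends up on C2, which carries the cyanomethyl group. The formal charges on N7 and S8 are gone in the product, where C2, S8, N7, C6 and C3 make a five-membered ring.

The step drawn here, read from left to right, is a 1,3-dipolar cycloaddition of a nitrile sulfide to an alkene.

The saddle point and the minima on both sides of it were optimised at B3LYP-D3(BJ)/def2-SVP in gas phase, and each other level in these notes is a single point on those geometries. What does each of those levels do to the barrier of this one saddle point? And how high is that barrier at each level?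

For the bookkeeping, unless something else is named, an energy here is an electronic energy at B3LYP-D3(BJ)/def2-SVP in the gas phase and a barrier is counted from the separated molecules.

I start with the level that keeps the basis set: with B3LYP-D3(BJ)/def2-SVP as the reference, B3LYP/def2-SVP//B3LYP-D3(BJ)/def2-SVP gives a barrier, counted from the separated molecules, that is 9.3 kcal/mol higher, in electronic energy in the gas phase. Then the level that keeps the functional and changes the basis set: with B3LYP-D3(BJ)/def2-SVP as the reference, B3LYP-D3(BJ)/def2-TZVP//B3LYP-D3(BJ)/def2-SVP gives a barrier, counted from the separated molecules, that is 2.5 kcal/mol higher, in electronic energy in the gas phase. Last, the level that differs in both: with B3LYP-D3(BJ)/def2-SVP as the reference, M06-2X/6-31G(d)//B3LYP-D3(BJ)/def2-SVP gives a barrier, counted from the separated molecules, that is 4.2 kcal/mol higher, in electronic energy in the gas phase.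

With the shifts noted, I write down the barriers in the same sequence: the barrier in electronic energy above the separated molecules in the gas phase, always with the saddle point and the minima on both sides as optimised at B3LYP-D3(BJ)/def2-SVP, comes to 3.5 kcal/mol at B3LYP-D3(BJ)/def2-SVP, 12.8 kcal/mol at B3LYP/def2-SVP, 6.0 kcal/mol at B3LYP-D3(BJ)/def2-TZVP and 7.7 kcal/mol at M06-2X/6-31G(d).

What lies between the two ends of the step at each level? Starting from the reference, the step comes out with a reaction energy of -45.7 kcal/mol in electronic energy between the separate, relaxed molecules of the two sides at B3LYP-D3(BJ)/def2-SVP in the gas phase. Next stands a reaction energy of -37.0 kcal/mol in electronic energy between the separate, relaxed molecules of the two sides at B3LYP/def2-SVP//B3LYP-D3(BJ)/def2-SVP in the gas phase. Then comes a reaction energy of -42.3 kcal/mol in electronic energy between the separate, relaxed molecules of the two sides at B3LYP-D3(BJ)/def2-TZVP//B3LYP-D3(BJ)/def2-SVP in the gas phase. The list ends with a reaction energy of -50.9 kcal/mol in electronic energy between the separate, relaxed molecules of the two sides at M06-2X/6-31G(d)//B3LYP-D3(BJ)/def2-SVP in the gas phase. Outside that comparison, ωB97M-V/def2-TZVP, which benchmarks usually find more accurate, gives this step a reaction energy of -53.1 kcal/mol on the same geometries. ωB97M-V/def2-TZVP also gives this step a barrier of 7.9 kcal/mol, though there it is not clearly the better level.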